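The bonds to be made and broken are read from the step as drawn: `c1ccc([C:7]#[N+:3][CH2-:2])cc1.FC(F)C[C:8]#[CH:6]>>FC(F)C[C:8]1=[CH:6][C:7](c2ccccc2)=[N:3][CH2:2]1`. The step drawn here, read from left to right, is a 1,3-dipolar cycloaddition of a nitrile ylide to an alkyne. Two bonds are new on the product side, C7-C6 and C2-C8, and no bond between labelled atoms is gone altogether. Each new bond joins an end of the ylide, C7 or C2, to one of the two alkyne carbons, C6 or C8. C6-C8, a triple bond in the alkyne, drops to a double bond. The triple bond that joins C7 and N3 in the ylide is drawn as a double bond in the product. The left side holds two separate molecules. In the nitrile ylide, N3 carries a formal positive charge and C2, a carbon with two hydrogens, carries a formal negative charge, while C7 bears a phenyl group. The partner is a terminal alkyne: C6 bears one hydrogen, and C8 bears a difluoroethyl chain, a methylene group attached to a carbon with two fluorines and one hydrogen. The right side holds one neutral molecule, built around a five-membered ring of four carbons and one nitrogen. This ring contains two double bonds and bears the phenyl group and the difluoroethyl chain as its two substituents. Neither formal charge of the ylide appears in the product as drawn. Throughout this class two molecules become one; for both reaction energies the reactant side's energy is taken off the product side's: a difference between the separate, relaxed molecules of the two sides; a single level serves throughout, B3LYP-D3(BJ)/def2-SVP in the gas phase, for geometries and harmonic frequencies too. A correction of +5.7 kcal/mol leads from this step's reaction energy of -95.1 kcal/mol in electronic energy to -89.4 kcal/mol with zero-point energy. Every vibration keeps some energy even at absolute zero, its zero-point energy; one molecule made from two has more vibrations than the two had together. Leaving the class aside and counting all 22,029 computed steps in which two molecules become one, none larger than 28 non-hydrogen atoms, the corrections have their median at +4.5 kcal/mol; +3.4 kcal/mol to +5.6 kcal/mol holds four in five; without a class to go by, the estimate is the electronic reaction energy plus 4.5 kcal/mol, give or take 1.1 kcal/mol. That count is mostly of cycloadditions, though, and a whole class of any kind can lie outside its margin. Counting this class alone, 296 steps give a median correction of +5.7 kcal/mol, four in five between +5.4 kcal/mol and +6.4 kcal/mol; this step lies inside that range. For a further step of the class: add 5.7 kcal/mol to its electronic reaction energy to obtain the one with zero-point energy; margin 0.7 kcal/mol, that range's farthest reach from its median; a margin here is on the correction alone, not on the reaction energy's own accuracy. This step by the coarser rule: -90.6 kcal/mol, against -89.4 kcal/mol from the calculation, a gap of 1.2 kcal/mol, outside that rule's margin of 1.1 kcal/mol. With the class's median, -95.1 kcal/mol plus 5.7 kcal/mol, the estimate for this step, -89.4 kcal/mol, meets the computed value to the tenth; the nearer estimate is the class's.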